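On the alkene `CN(C)C(=O)[CH:7]=[C:6](C)C`, two methyl groups sit on C6 and the dimethylcarbamoyl group sits on C7. The alkene `CC(C)O[CH:7]=[C:6](C)C` also has two methyl groups on C6, and it carries the isopropoxy group on C7, attached through its oxygen. The dipole `[CH2:1]=[NH+:8][CH2-:5]` has a methylene end at C1 and another at C5, with N8 between them. The whole change, as drawn for the dimethylcarbamoyl member, is `[CH2:1]=[NH+:8][CH2-:5].CN(C)C(=O)[CH:7]=[C:6](C)C>>CN(C)C(=O)[C@H:7]1[CH2:5][NH:8][CH2:1][C:6]1(C)C`. C1-C6 and C5-C7 form, so a ring of five atoms closes with N8 in it. C1-N8 drops to a single bond and C6-C7 drops to a single bond. The group that varies stands on C7, an atom that gains a bond.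

What should that group do to the barrier? The forecaster reasoned that the dipole would attack as a nucleophile at its end carbons. It reasoned that the barrier would depend mainly on how well the alkene would accept electron density. The dimethylcarbamoyl group was thought to be a weak acceptor that would still make C7 the site of attack, but that choice of carbon was mistaken, as such an acceptor makes the far carbon, C6, the electrophilic one. The isopropoxy group was thought to be a strong donor that would make the alkene a poor partner for this dipole. The forecaster concluded that the dimethylcarbamoyl member would have the lower barrier. The forecaster guessed a size for the gap as well.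

The setting, unless another is named: electronic energy, ωB97M-V/def2-TZVP//B3LYP-D3(BJ)/def2-SVP, the gas phase, with a barrier measured from the separated molecules. The blind forecast that the dimethylcarbamoyl member would have the lower barrier holds: the barrier in electronic energy above the separated molecules at ωB97M-V/def2-TZVP//B3LYP-D3(BJ)/def2-SVP in the gas phase for the isopropoxy member, 4.7 kcal/mol, is higher than that for the dimethylcarbamoyl member, -5.2 kcal/mol. On the size of that difference, the blind forecast of 5.0 kcal/mol for the gap by which the dimethylcarbamoyl member would lie below the other, both barriers taken in electronic energy above the separated molecules at ωB97M-V/def2-TZVP//B3LYP-D3(BJ)/def2-SVP in the gas phase, came out 4.9 kcal/mol too small. For the two alkenes, the barrier in electronic energy above the separated molecules at ωB97M-V/def2-TZVP//B3LYP-D3(BJ)/def2-SVP in the gas phase of the isopropoxy member lies 9.9 kcal/mol above that of the dimethylcarbamoyl member.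

How does the change on C7 show at the transition state? The bond to ask about next ends on C7 itself. Bond orders are Wiberg bond orders in the IAO basis, at B3LYP-D3(BJ)/def2-SVP. For C5-C7, C5-C7 at the transition state of the isopropoxy member, 2.46 Å, is shorter than that bond at the transition state of the dimethylcarbamoyl member, 2.70 Å. The share of its change in bond order that C5-C7 has made at the transition state of the isopropoxy member, 27%, is larger than that at the transition state of the dimethylcarbamoyl member, 15%.

C1-C6 ends on C6, the neighbour of C7. The two members are about the same in the C1-C6 distance and the share of its change in bond order that C1-C6 has made, all at the transition state.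

Each member can then be read on its own. C5-C7 at the transition state of the dimethylcarbamoyl member, 2.70 Å, is longer than C1-C6, 2.39 Å. C1-C6 at the transition state of the isopropoxy member, 2.41 Å, is shorter than C5-C7, 2.46 Å, and at the transition state of the isopropoxy member, C1-C6 and C5-C7 are about equally far along. The transition state is early in both members.

Where does the step end? The products are `CN(C)C(=O)[C@H]1CNCC1(C)C` and `CC(C)O[C@@H]1CNCC1(C)C`. The reaction energy in electronic energy between the separate, relaxed molecules of the two sides at ωB97M-V/def2-TZVP//B3LYP-D3(BJ)/def2-SVP in the gas phase for the dimethylcarbamoyl member, -72.0 kcal/mol, is lower than that for the isopropoxy member, -69.6 kcal/mol. The geometries carry barriers of their own, and there the barrier in electronic energy above the separated molecules at B3LYP-D3(BJ)/def2-SVP in the gas phase for the dimethylcarbamoyl member, -9.0 kcal/mol, is lower than that for the isopropoxy member, 2.4 kcal/mol.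

Does the barrier go along with the C5-C7 distance at the transition state?

In this pair the lower barrier in electronic energy above the separated molecules at ωB97M-V/def2-TZVP//B3LYP-D3(BJ)/def2-SVP in the gas phase goes with the longer C5-C7 distance at the transition state.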